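On the azide `C=C[N:8]=[N+:2]=[N-:5]`, the vinyl group sits directly on N8, one end of a chain of three nitrogens. N2 stands in the middle of that chain with a formal positive charge, and N5, the other end, carries a formal negative charge and bears no substituent. The partner, `COC(=O)[C:1]#[C:3]C(F)(F)F`, is an alkyne in which each carbon of the triple bond bears one group. C1 holds the methyl ester group, attached through its carbonyl carbon, and C3 holds the trifluoromethyl group. Neither alkyne carbon carries a hydrogen, and the two ends of the triple bond differ.

The reaction as a whole is drawn as `C=C[N:8]=[N+:2]=[N-:5].COC(=O)[C:1]#[C:3]C(F)(F)F>>C=C[n:8]1[n:2][n:5][c:3](C(F)(F)F)[c:1]1C(=O)OC`. Both ends of the nitrogen chain react: the new bond N8-C1 forms at the vinyl-bearing nitrogen and the ester-bearing carbon, and the new bond N5-C3 forms at the unsubstituted nitrogen and the trifluoromethyl-bearing carbon. C1-C3, a triple bond in the alkyne, becomes a bond of the ring. The drawing fixes which atoms are paired; it says nothing about timing.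

The product, `C=C[n:8]1[n:2][n:5][c:3](C(F)(F)F)[c:1]1C(=O)OC`, contains a five-membered ring of three nitrogens and two carbons. All atoms of both molecules remain in this one product. The vinyl group stays on N8, now a ring nitrogen, and its carbon-carbon double bond is drawn unchanged. The methyl ester group stays on C1, the ring carbon next to N8. The trifluoromethyl group stays on C3, the ring carbon next to N5. The two carbon substituents therefore stand on neighbouring ring atoms, and the vinyl group stands next to the ester-bearing carbon. N2 and N5 are ring nitrogens that carry no substituent.

As drawn, this reaction is a 1,3-dipolar cycloaddition of an azide to an alkyne; a card of that class is counted over 56 such reactions that we have computed ourselves, each with a path that joins its two ends; all of them pair an azide with an internal alkyne or ethyne. The level is ωB97M-V/def2-TZVP//B3LYP-D3(BJ)/def2-SVP in the gas phase, the energies are electronic, and a barrier counts from the separated molecules. The card's barriers have a median of 20.0 kcal/mol; eight of ten lie between 15.1 kcal/mol and 21.6 kcal/mol. The card's test on itself: each member is left out in turn and given the median of the others; the mean absolute error is 2.0 kcal/mol, and 75% of the estimates lie within two kcal/mol. For this reaction the estimate, the median of the other members, is 20.0 kcal/mol. The calculation gives a barrier of 14.9 kcal/mol. Among the card's barriers this one lies under the lower end of the span that holds eight of ten. The estimate is 5.1 kcal/mol too high; this miss is larger than the card's mean error, 2.0 kcal/mol. At the saddle point, N8-C1 measures 2.15 Å to 2.30 Å in eight of ten of the card's reactions, 2.23 Å by the card's estimate and 2.17 Å in the calculation; N5-C3 measures 2.12 Å to 2.25 Å in eight of ten of the card's reactions, 2.16 Å by the card's estimate and 2.23 Å in the calculation. By how far its bonds have changed, this is an early transition state.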